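Start with the drawing: `O=C(C(F)(F)F)/[CH:7]=[S+:1]/[O-:8].FC(F)(F)[C:6]#[CH:3]>>O=C(C(F)(F)F)[C@H:7]1[S:1][O:8][CH:3]=[C:6]1C(F)(F)F`. On the left, C7 carries one hydrogen and a carbonyl group, and the carbon of that carbonyl group bears a trifluoromethyl group. C7 is double-bonded to S1, which has a formal plus charge, and S1 holds O8, which has a formal minus charge. In the alkyne, C6 carries a trifluoromethyl group and C3 carries a hydrogen. On the right, C7-C6 and O8-C3 are the two new bonds, and they close a ring of five atoms: C7, S1, O8, C3 and C6. C7-S1 drops to a single bond. C6-C3 is a triple bond on the left and a double bond on the right. So the ring has the carbon with the carbonyl group next to the carbon with the trifluoromethyl group.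

The step drawn here, read from left to right, is a 1,3-dipolar cycloaddition of a sulfine (a thiocarbonyl oxide) to an alkyne. This sulfine has two forms, and this step starts from the one with the larger group on carbon across from the oxygen; its barrier and reaction energy count from that form alone.

How high is the climb on the way to that ring? Above what is it counted? And how far does the number move when the energy of the same structures is worked out by another method?

What follows is electronic energy at ωB97M-V/def2-TZVP on geometries from B3LYP-D3(BJ)/def2-SVP in the gas phase, with each barrier counted from the separated molecules, wherever nothing else is named. The step has to clear a barrier that comes to 20.4 kcal/mol in electronic energy above the separated molecules at ωB97M-V/def2-TZVP//B3LYP-D3(BJ)/def2-SVP in the gas phase.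

The same saddle point also calls for a barrier that comes to 24.3 kcal/mol in electronic energy above the complex of the two partners at ωB97M-V/def2-TZVP//B3LYP-D3(BJ)/def2-SVP in the gas phase. How far apart do the two zeros lie for the method that supplied the geometries? Counted from the complex of the two partners the barrier in electronic energy at B3LYP-D3(BJ)/def2-SVP in the gas phase is 6.1 kcal/mol higher than counted from the separated molecules. Keep basis-set superposition in mind: with a double-zeta basis, partners that sit close use each other's basis functions, so the complex and the saddle point both come out a few kcal/mol too low relative to the separated molecules.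

Now keep the structures and change the method. What does each one make of the same saddle point? Keeping the structures of the saddle point and of the minima on both sides as B3LYP-D3(BJ)/def2-SVP gave them, the barrier in electronic energy above the separated molecules in the gas phase is 9.7 kcal/mol at B3LYP-D3(BJ)/def2-SVP, 17.0 kcal/mol at B3LYP/6-31G(d), 18.5 kcal/mol at B3LYP-D3(BJ)/def2-TZVP, 9.5 kcal/mol at PBE0-D3(BJ)/def2-SVP and 20.4 kcal/mol at ωB97M-V/def2-TZVP.

Here are the shifts, one method at a time. Set against B3LYP-D3(BJ)/def2-SVP, B3LYP/6-31G(d)//B3LYP-D3(BJ)/def2-SVP raises the barrier, counted from the separated molecules, by 7.3 kcal/mol; both barriers are in electronic energy in the gas phase. Next, set against B3LYP-D3(BJ)/def2-SVP, B3LYP-D3(BJ)/def2-TZVP//B3LYP-D3(BJ)/def2-SVP raises the barrier, counted from the separated molecules, by 8.8 kcal/mol; both barriers are in electronic energy in the gas phase. Then, set against B3LYP-D3(BJ)/def2-SVP, PBE0-D3(BJ)/def2-SVP//B3LYP-D3(BJ)/def2-SVP moves the barrier, counted from the separated molecules, by 0.2 kcal/mol: the two values count as about the same; both barriers are in electronic energy in the gas phase.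

Where does the step lead? The path ends with a -53.8 kcal/mol reaction energy in electronic energy between the minima at the two ends of the path at ωB97M-V/def2-TZVP//B3LYP-D3(BJ)/def2-SVP in the gas phase. The calculation also gives a -63.5 kcal/mol reaction energy in electronic energy between the minima at the two ends of the path at B3LYP-D3(BJ)/def2-SVP in the gas phase.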